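Read from `C[N-:9][N+:5]#[C:1]c1ccc(F)cc1.N#C/[CH:4]=[CH:2]\C#N>>C[N:9]1[N:5]=[C:1](c2ccc(F)cc2)[C@@H:4](C#N)[C@H:2]1C#N`, the bonds to be made are C1-C4 and N9-C2. The step drawn here, read from left to right, is a 1,3-dipolar cycloaddition of a nitrile imine to an alkene. No bond has to be broken outright: the atoms joined in the reactants all stay joined in the product. The nitrile imine is `C[N-:9][N+:5]#[C:1]c1ccc(F)cc1`, and its reacting chain runs from N9 through N5 to C1. N9 carries a methyl group and the formal negative charge. N5, the central atom of the chain, carries the formal positive charge and is drawn with a triple bond to C1. C1 bears a phenyl ring with a fluorine atom para to the point of attachment. The alkene is `N#C/[CH:4]=[CH:2]\C#N`, with C4 and C2 joined by the double bond. Each of these two carbons bears one hydrogen and one cyano group, and the two cyano groups stand cis across the double bond as drawn. The two alkene carbons carry the same groups, and the labels tell them apart: C4 is the carbon that meets C1, and C2 is the carbon that meets N9. C4-C2 drops to a single bond. C1-N5, drawn triple in the reactant, is drawn double in the product, and N9-N5 is drawn single on both sides. New in the product is a five-membered ring of N9, N5, C1, C4 and C2, drawn with no formal charges. C4 and C2 are now stereocentres, and N9 now bears C2 beside its methyl group. Barriers from the complex of the two partners, in electronic energy, in the gas phase, on geometries optimised at B3LYP-D3(BJ)/def2-SVP. Counted from the separated molecules this step's barrier at M06-2X/def2-TZVP is negative, -3.8 kcal/mol: the two first bind to a complex 8.9 kcal/mol below them, and the saddle point still lies below where they started; so the barriers here count from that complex. -1.0 kcal/mol: by so much this step's barrier moves from M06-2X/def2-TZVP, 5.1 kcal/mol, to ωB97M-V/def2-TZVP, 4.1 kcal/mol. Over 285 steps of the class, computed alike, that change has a median of -1.0 kcal/mol; its middle eight tenths run from -1.4 kcal/mol to -0.5 kcal/mol: this step lies inside that span. Add the class's median to a barrier at M06-2X/def2-TZVP: in eight of ten or more of these steps the sum lay within 0.5 kcal/mol of the barrier at ωB97M-V/def2-TZVP; on a next step of the class allow for as much. For this step too the sum came within the allowance: 4.1 kcal/mol, 0.0 kcal/mol from its barrier at ωB97M-V/def2-TZVP; with nothing added the two barriers lie 1.0 kcal/mol apart; this step is itself among the 285 steps counted.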